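As drawn, the dipole `C=C/[CH:4]=[N+:3](\[CH2-:5])C` carries a vinyl group on C4 and a methyl group on N3, its middle atom, while C5 is a plain methylene end. The trifluoromethyl member takes the alkene `[CH2:1]=[CH:8]C(F)(F)F`, with a methylene end at C1 and the trifluoromethyl group on C8. The methoxymethyl member takes `[CH2:1]=[CH:8]COC`, with the methoxymethyl group on that same C8 and the dipole unchanged. The reaction as drawn is `C=C/[CH:4]=[N+:3](/C)[CH2-:5].FC(F)(F)[CH:8]=[CH2:1]>>C=C[C@@H:4]1[N:3](C)[CH2:5][CH2:1][C@@H:8]1C(F)(F)F`. C4-C8 forms and C5-C1 forms, and the product holds a ring of five atoms. The one change sits directly on C8, an atom that gains a bond.

From these structures one would expect the dipole to be the electron giver, since it bears no withdrawing group. The forecaster reasoned that the barrier would fall as the alkene grew poorer in electrons. The forecaster judged that the methoxymethyl alkene would behave like a plain terminal olefin. The forecaster argued that the trifluoromethyl group would pull by induction right at C8 and would lower the empty orbital of the alkene. That group should also polarize the double bond and leave C1 as the electrophilic end for C5 to attack. The forecaster concluded that the trifluoromethyl member should have the lower barrier by a clear margin.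

The setting, unless another is named: electronic energy, ωB97M-V/def2-TZVP//B3LYP-D3(BJ)/def2-SVP, the gas phase, with a barrier measured from the separated molecules. The members are compared by their exo transition states, and the endo ones are left out. As to the ordering of the two members, the blind forecast that the trifluoromethyl member would have the lower barrier holds: the barrier in electronic energy above the separated molecules at ωB97M-V/def2-TZVP//B3LYP-D3(BJ)/def2-SVP in the gas phase for the methoxymethyl member, -0.3 kcal/mol, is higher than that for the trifluoromethyl member, -2.0 kcal/mol. The blind forecast of 3.0 kcal/mol for the gap by which the trifluoromethyl member would lie below the other, both barriers taken in electronic energy above the separated molecules at ωB97M-V/def2-TZVP//B3LYP-D3(BJ)/def2-SVP in the gas phase, came out 1.3 kcal/mol too large, which counts as a hit. In the calculation, the barrier in electronic energy above the separated molecules at ωB97M-V/def2-TZVP//B3LYP-D3(BJ)/def2-SVP in the gas phase of the methoxymethyl member lies 1.7 kcal/mol above that of the trifluoromethyl member.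

Each transition state can now be read bond by bond. The charges are IAO charges and the bond orders are of Wiberg's kind, in the IAO basis, at B3LYP-D3(BJ)/def2-SVP. The varied group stands on C8. The bond to ask about next is C4-C8. The share of its change in bond order that C4-C8 has made at the transition state of the trifluoromethyl member, 14%, and that at the transition state of the methoxymethyl member, 19%, are about the same. The bond at the other end of the alkene is C5-C1. The share of its change in bond order that C5-C1 has made at the transition state of the methoxymethyl member, 32%, is larger than that at the transition state of the trifluoromethyl member, 24%. Placed on the path as a whole, the transition state is early in both members.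

The charges can be read atom by atom, beginning at the carbon that bears the varied group. The charge on C8 at the transition state of the trifluoromethyl member, -0.26 e, is more negative than that at the transition state of the methoxymethyl member, -0.18 e. C4 is the atom that C8 meets: the trifluoromethyl member shows -0.12 e on C4 at the transition state of the trifluoromethyl member, and the methoxymethyl member shows -0.14 e on C4 at the transition state of the methoxymethyl member. At the methylene end of the dipole, the charge on C5 at the transition state of the trifluoromethyl member, -0.28 e, is more negative than that at the transition state of the methoxymethyl member, -0.24 e. The methylene end of the alkene, C1, comes to -0.27 e on C1 at the transition state of the trifluoromethyl member in the one member and -0.29 e on C1 at the transition state of the methoxymethyl member in the other.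

At the end of the step, the reaction energy in electronic energy between the separate, relaxed molecules of the two sides at ωB97M-V/def2-TZVP//B3LYP-D3(BJ)/def2-SVP in the gas phase for the trifluoromethyl member, -70.5 kcal/mol, is lower than that for the methoxymethyl member, -69.1 kcal/mol. Taken on the geometry's own level, the barrier in electronic energy above the separated molecules at B3LYP-D3(BJ)/def2-SVP in the gas phase for the trifluoromethyl member, -5.5 kcal/mol, is lower than that for the methoxymethyl member, -4.2 kcal/mol.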